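The forecaster thought at once of a ring closure driven by charge. It reasoned that a carbon drawn with a negative charge next to a nitrogen drawn with a positive charge should be a costly arrangement in the gas phase. It argued that the closure would remove both charges in a single move. The forecaster judged that the amino group would also be happier on a saturated carbon. In the forecaster's view the methyl group would change nothing essential. The forecaster mistakenly assumed that the cis geometry at the alkene would already bring the two ends within reach, when that geometry only sets which way the methyl group points. With that much driving force, the forecaster concluded that the transition state should come early, that the new bond should still be long there, and that the barrier should be low.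

Let us put the structures on the board and walk through them ourselves. The reactant is `C/[CH:5]=[CH:9]\[CH:6]=[NH+:8]/[CH-:7]N`. C7 bears the formal negative charge and the amino group, N8 bears the formal positive charge, and the chain runs on through C6 and C9 to C5, which bears the methyl group. The product is `C[CH:5]1[CH:9]=[CH:6][NH:8][CH:7]1N`, a five-membered ring as drawn, with both formal charges gone. What has to happen between the two drawings? C7-C5 forms. C7-N8 is a single bond in both drawings, so we give it no word of our own and let its bond order speak further on. C5-C9 drops to a single bond. C6-C9 rises to a double bond. C6-N8 drops to a single bond.

We start with geometry at the saddle point. The optimised structure there has a single imaginary frequency of 332i cm-1, and it shows C7-C5 at 2.85 Å at the transition state. On that distance, the forecast of 2.30 Å for C7-C5 is 0.55 Å shorter than the calculated value. For scale, the finished ring has C7-C5 at 1.56 Å at the product end of the path.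

How far have the bonds come at that point? A word on bookkeeping: the charges are IAO charges and the bond orders are of Wiberg's kind, in the IAO basis, at B3LYP-D3(BJ)/def2-SVP. The new contact appears as C7-C5 with a bond order of 0.33 at the transition state, and C7-C5 stands at 24% of its change in bond order. Around the chain we find C7-N8 with a bond order of 1.25, C5-C9 with a bond order of 1.42 and C6-C9 with a bond order of 1.53. As for the course of these changes, along the path the bonds change in one stage. Where the saddle point lies on the path is the next question, and here the blind forecast that the transition state would be early holds: the transition state is early.

What do the two ends of the new bond carry? The analysis assigns -0.02 e on C7 at the reactant end of the path and -0.24 e on C5. At the saddle point these become -0.03 e on C7 at the transition state and -0.23 e on C5.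

Now we need energies, and we fix the convention once: unless something else is named, an energy here is an electronic energy at ωB97M-V/def2-TZVP on geometries from B3LYP-D3(BJ)/def2-SVP in the gas phase, and a barrier is counted from the minimum at the reactant end of the path. Across the whole step the calculation returns a reaction energy in electronic energy between the minima at the two ends of the path at ωB97M-V/def2-TZVP//B3LYP-D3(BJ)/def2-SVP in the gas phase that comes to -57.1 kcal/mol. What remains is the height of the climb out of the reactant minimum, for which we obtain a barrier in electronic energy above the minimum at the reactant end of the path at ωB97M-V/def2-TZVP//B3LYP-D3(BJ)/def2-SVP in the gas phase that comes to 16.8 kcal/mol. The blind forecast of 10.0 kcal/mol for the barrier in electronic energy above the minimum at the reactant end of the path at ωB97M-V/def2-TZVP//B3LYP-D3(BJ)/def2-SVP in the gas phase lies 6.8 kcal/mol under the calculated value.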